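The forecaster could see the structures, the bonds that change and what was asked. It could see no number of the calculation. I start from the same place, with the drawing: `CC(=O)N[C@]1(C)C[C@H:3]2[CH:2]=[N:7][C@:1]1(C)[N:5]=[N:4]2>>CC(=O)N[C@]1(C)C[CH:3]=[CH:2][N:7]=[C:1]1C.[N:4]#[N:5]`.

The step drawn here, read from left to right, is a retro-Diels-Alder loss of dinitrogen from the bicyclic adduct of an azine and an alkene.

I read the reactant before anything else. It is a bicycle with C1 and C3 at the bridgeheads. N5 and N4 form one bridge, joined by a double bond. C2 and N7 form the second bridge, also joined by a double bond. The third bridge holds a methylene and the carbon with the acetamide group and a methyl group. C1 carries a methyl group. C3 carries one hydrogen.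

Now I commit to the bonds. C1-N5 breaks. N4-C3 breaks. That frees N5 and N4 as dinitrogen, so N5-N4 rises to a triple bond. C2-N7 drops to a single bond. C1-N7 rises to a double bond. C3-C2 rises to a double bond. What remains is a six-membered ring.

Before any number, I retell the forecaster's reasoning. The forecaster reasoned that losing so stable a diatomic should be strongly downhill. It concluded that the transition state should sit early along the path. It expected the barrier to stay below what a thermoneutral ring opening would require. The forecaster reasoned that fully substituted C1 would carry incipient radical or cationic character better than the methine C3. It expected C1-N5 to be the longer of the two breaking bonds at the transition state, with N4-C3 lagging somewhat behind. It thought an early saddle point would leave both bonds stretched only moderately.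

Now the calculation. Energy comes first. Unless something else is named, an energy here is an electronic energy at B3LYP-D3(BJ)/def2-SVP in the gas phase, and a barrier is counted from the minimum at the reactant end of the path. For the whole step the calculation gives a reaction energy of -33.9 kcal/mol in electronic energy between the minima at the two ends of the path at B3LYP-D3(BJ)/def2-SVP in the gas phase. How high is the climb? It comes out as a 7.1 kcal/mol barrier in electronic energy above the minimum at the reactant end of the path at B3LYP-D3(BJ)/def2-SVP in the gas phase. The blind forecast of 23.0 kcal/mol for the barrier in electronic energy above the minimum at the reactant end of the path at B3LYP-D3(BJ)/def2-SVP in the gas phase came out 15.9 kcal/mol too high.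

Next I go to the two breaking bonds. How far does each one stretch? The optimised reactant has a C1-N5 distance of 1.52 Å at the reactant end of the path. The saddle point has a C1-N5 distance of 1.82 Å at the transition state. The forecast of 2.08 Å for C1-N5 came out 0.26 Å too long.

N4-C3 comes next. The reactant has an N4-C3 distance of 1.51 Å at the reactant end of the path. At the saddle point I find an N4-C3 distance of 1.83 Å at the transition state. The forecast of 1.95 Å for N4-C3 came out 0.12 Å too long, which counts as a hit.

I set the two side by side. C1-N5 at the transition state, 1.82 Å, and N4-C3, 1.83 Å, are about the same.

Lengths done, I turn to how far the bonds have come. The charges are IAO charges and the bond orders are of Wiberg's kind, in the IAO basis. The saddle point has a bond order of 0.56 for C1-N5 at the transition state, beside a bond order of 0.58 for N4-C3. The nitrogen pair stands at a bond order of 2.32 for N5-N4. Around the ring I read a bond order of 1.25 for C1-N7, a bond order of 1.24 for C3-C2 and a bond order of 1.59 for C2-N7.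

Now the progress of each breaking bond. C1-N5 has made 38% of its change in bond order, and N4-C3 has made 39% of its change in bond order. N4-C3 and C1-N5 are about equally far along at the transition state. Along the path N4-C3 and C1-N5 change together, and the path runs in one stage.

One last question remains: where on the path does the saddle point sit? The two breaking bonds have made 38% of their change in bond order on average at the transition state. The blind forecast that the transition state would be early holds: the saddle point is early.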